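On the left of `[CH:9]#[N+:8][NH-:3].C[C:6](Oc1ccccc1)=[CH2:5]>>C[C@:6]1(Oc2ccccc2)[CH:9]=[N:8][NH:3][CH2:5]1`, C9 carries one hydrogen and a triple bond to the positively charged N8. N8 is joined to N3, which carries one hydrogen and the negative charge. In the second molecule, C6 bears a methyl group and a phenoxy group and is doubly bonded to C5, a methylene end.

Which bonds must change to reach the right-hand side? Two bonds form, C9-C6 and N3-C5, and a five-membered ring closes. C6-C5 drops to a single bond, and C9-N8 stands as a double bond in the drawn product. C6 keeps its methyl and phenoxy groups, now as a ring carbon. The step drawn here, read from left to right, is a 1,3-dipolar cycloaddition of a nitrile imine to an alkene.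

Where does the geometry come from? The saddle point and the minima on both sides were optimised at B3LYP-D3(BJ)/def2-SVP, and at the saddle point the reacting atoms form a ring of five atoms. Every other level below is a single point on those geometries.

How high is the barrier, what is the reaction energy, and how far do these numbers differ from level to level? The level is B3LYP-D3(BJ)/def2-SVP in the gas phase, the energies are given in electronic energy and a barrier is counted from the separated molecules, unless something else is named. The calculation arrives at a barrier that comes to 9.2 kcal/mol above the separated molecules, in electronic energy at B3LYP-D3(BJ)/def2-SVP in the gas phase. For the whole step there is a reaction energy that comes to -58.3 kcal/mol between the separate, relaxed molecules of the two sides, in electronic energy at B3LYP-D3(BJ)/def2-SVP in the gas phase.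

What does B3LYP/def2-SVP give? Here the calculation has a barrier that comes to 16.5 kcal/mol above the separated molecules, in electronic energy at B3LYP/def2-SVP//B3LYP-D3(BJ)/def2-SVP in the gas phase. The step as a whole carries a reaction energy that comes to -51.6 kcal/mol between the separate, relaxed molecules of the two sides, in electronic energy at B3LYP/def2-SVP//B3LYP-D3(BJ)/def2-SVP in the gas phase. In electronic energy in the gas phase, the change from B3LYP-D3(BJ)/def2-SVP to B3LYP/def2-SVP//B3LYP-D3(BJ)/def2-SVP raises the barrier, counted from the separated molecules, by 7.3 kcal/mol.

A different basis set comes next, with B3LYP-D3(BJ)/6-31G(d). The saddle point now stands at a barrier that comes to 8.1 kcal/mol above the separated molecules, in electronic energy at B3LYP-D3(BJ)/6-31G(d)//B3LYP-D3(BJ)/def2-SVP in the gas phase. The two sides of the step are linked by a reaction energy that comes to -59.9 kcal/mol between the separate, relaxed molecules of the two sides, in electronic energy at B3LYP-D3(BJ)/6-31G(d)//B3LYP-D3(BJ)/def2-SVP in the gas phase. In electronic energy in the gas phase, the change from B3LYP-D3(BJ)/def2-SVP to B3LYP-D3(BJ)/6-31G(d)//B3LYP-D3(BJ)/def2-SVP lowers the barrier, counted from the separated molecules, by 1.1 kcal/mol.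

What of another functional, on the basis set of the geometry's own level? With ωB97X-D/def2-SVP, the calculation yields a barrier that comes to 12.8 kcal/mol above the separated molecules, in electronic energy at ωB97X-D/def2-SVP//B3LYP-D3(BJ)/def2-SVP in the gas phase. For the full step it yields a reaction energy that comes to -66.4 kcal/mol between the separate, relaxed molecules of the two sides, in electronic energy at ωB97X-D/def2-SVP//B3LYP-D3(BJ)/def2-SVP in the gas phase. In electronic energy in the gas phase, the change from B3LYP-D3(BJ)/def2-SVP to ωB97X-D/def2-SVP//B3LYP-D3(BJ)/def2-SVP raises the barrier, counted from the separated molecules, by 3.6 kcal/mol.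

One level remains, ωB97X-D/def2-TZVP. Computed there, the step has a barrier that comes to 16.0 kcal/mol above the separated molecules, in electronic energy at ωB97X-D/def2-TZVP//B3LYP-D3(BJ)/def2-SVP in the gas phase. Its two ends are separated by a reaction energy that comes to -59.8 kcal/mol between the separate, relaxed molecules of the two sides, in electronic energy at ωB97X-D/def2-TZVP//B3LYP-D3(BJ)/def2-SVP in the gas phase. In electronic energy in the gas phase, the change from B3LYP-D3(BJ)/def2-SVP to ωB97X-D/def2-TZVP//B3LYP-D3(BJ)/def2-SVP raises the barrier, counted from the separated molecules, by 6.8 kcal/mol.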